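`C[C@@:8]12[N:6]=[N:11][C@@H:5]([N:7]=[N:9]1)[C:2](C)=[CH:10]2>>C[c:8]1[n:6][n:11][cH:5][c:2](C)[cH:10]1.[N:7]#[N:9]`

`CCOC1=[CH:10][C@:8]2(C)[N:6]=[N:11][C@H:5]1[N:7]=[N:9]2>>CCOc1[cH:5][n:11][n:6][c:8](C)[cH:10]1.[N:7]#[N:9]`

Each of the two reactions drawn here, read from left to right, is a retro-Diels-Alder loss of dinitrogen from the bicyclic adduct of an azine and an alkyne.

The methyl member and the ethoxy member share one bicyclic skeleton and lose the same two atoms from it. Each reactant has two bridgehead carbons, C8 and C5, joined by three bridges of two atoms each: N6 and N11, N9 and N7, C10 and C2. Each bridge is drawn with one double bond. In both members C8 carries a methyl group and C5 carries a hydrogen. The two bonds that break are C8-N9 and N7-C5, and no bond forms between atoms that were previously unconnected. The one group that differs stands on C2: a methyl group in the methyl member, and an ethoxy group, attached through its oxygen, in the ethoxy member. C2 is an end of neither breaking bond; it is the direct neighbour of C5, which is an end of N7-C5. N9 and N7 leave as dinitrogen, the drawn double bond between them becoming the triple bond of that molecule. The atoms C8, N6, N11, C5, C2 and C10 remain as a six-membered pyridazine ring, with the group on C2 and the methyl group on C8 still in place.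

A gap is called only where it is larger than 1.0 kcal/mol; electronic energy and the gas phase apply to every barrier here; one set of geometries, from B3LYP-D3(BJ)/def2-SVP, serves both levels; a barrier means, for both members, the height above the reactant at its lowest located minimum.

For the methyl member the barrier at B3LYP/def2-SVP is 1.1 kcal/mol, for the ethoxy member it is 2.6 kcal/mol; between the two lies a gap of 1.5 kcal/mol, the methyl member being the lower.

The methyl member's barrier stands at 1.1 kcal/mol and the ethoxy member's at 2.0 kcal/mol at B3LYP-D3(BJ)/def2-SVP, a gap of 0.9 kcal/mol: too close to call.

From B3LYP/def2-SVP to B3LYP-D3(BJ)/def2-SVP the methyl member's barrier moves by 0.0 kcal/mol and the ethoxy member's by -0.6 kcal/mol; with its sign, as the ethoxy member's barrier less the methyl member's, the gap reads +1.5 kcal/mol and then +0.9 kcal/mol: a move of 0.6 kcal/mol.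

Over 53 counted pairs, made of 42 reactions of this class, by size, the median move is 0.1 kcal/mol for a barrier and 0.1 kcal/mol for a gap, and eight gaps of ten move by 0.1 kcal/mol or less; the order that is called at B3LYP/def2-SVP, in 13 pairs, stands at B3LYP-D3(BJ)/def2-SVP in 8, is turned round in none and is too close to call in 5; this pair is among those counted.

Turning to a further pair of the class, what the gap is at B3LYP/def2-SVP serves as the estimate at B3LYP-D3(BJ)/def2-SVP, and eight of ten stay within 0.1 kcal/mol of that; a barrier by itself moves by 0.1 kcal/mol in the median, no further than a gap (0.1 kcal/mol); none of these numbers says how accurate either level is.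

Here the gap moves by 0.6 kcal/mol, which is beyond the allowance of 0.1 kcal/mol; the order of the two is called at B3LYP/def2-SVP and too close to call at B3LYP-D3(BJ)/def2-SVP.

How often such an estimate holds was counted on some computed cases of the class; for further cases it may hold less often.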